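`c1ccc(C[C@H:9]2[CH:2]=[CH:3][CH2:8]2)cc1>>c1ccc(C/[CH:9]=[CH:2]/[CH:3]=[CH2:8])cc1`

`N#Cc1ccc([C@@H:9]2[CH:2]=[CH:3][CH2:8]2)cc1>>N#Cc1ccc(/[CH:9]=[CH:2]/[CH:3]=[CH2:8])cc1`

As drawn, from left to right, either reaction is an electrocyclic ring opening of a cyclobutene.

Both reactions start from a cyclobutene, a carbocycle of four atoms with one double bond and one substituent. The ring atoms carry the same labels in the two drawings: C2 and C3 are joined by the double bond, C8 is the ring methylene, and C9 is the ring methine bearing the substituent, bonded to C2 and C8. The bond changes are the same for the two reactions. C9-C8 breaks; it is the one bond lost from the drawing, and the other changes are changes of bond order. C9-C2 rises to a double bond, C3-C8 rises to a double bond, and C2-C3 drops to a single bond, in the same step. The one group that is changed stands on C9, an atom of the breaking bond. In the benzyl member it is a benzyl group, whose methylene carbon links C9 to an unsubstituted phenyl ring. In the 4-cyanophenyl member a benzene ring is bonded directly to C9 and carries a cyano group at the para position, opposite that bond. Each product is an open-chain conjugated diene with C8 as its terminal methylene, C9 bearing the group, and the C9-C2 double bond drawn trans.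

Two barriers that lie 1.0 kcal/mol or less apart count as too close to call; the barriers are told in electronic energy, in the gas phase; for either member a barrier is the height above the reactant at its lowest located minimum; the geometries come from B3LYP-D3(BJ)/def2-SVP for both levels. The barriers at B3LYP/def2-SVP are 34.4 kcal/mol for the benzyl member and 27.6 kcal/mol for the 4-cyanophenyl member: the 4-cyanophenyl member has the lower one, by 6.8 kcal/mol. The benzyl member's barrier stands at 33.4 kcal/mol and the 4-cyanophenyl member's at 27.6 kcal/mol at B3LYP-D3(BJ)/def2-SVP, a gap of 5.8 kcal/mol with the 4-cyanophenyl member as the lower. Going from B3LYP/def2-SVP to B3LYP-D3(BJ)/def2-SVP, the barrier of the benzyl member moves by -1.0 kcal/mol, that of the 4-cyanophenyl member by 0.0 kcal/mol; the 4-cyanophenyl member's barrier less the benzyl member's makes a gap of -6.8 kcal/mol before the change and of -5.8 kcal/mol after, a move of 1.0 kcal/mol. Over 177 counted pairs, made of 120 reactions of this class, by size, the median move is 0.7 kcal/mol for a barrier and 0.1 kcal/mol for a gap, and eight gaps of ten move by 0.8 kcal/mol or less; of the 113 pairs whose gap is called at B3LYP/def2-SVP, the order is kept at B3LYP-D3(BJ)/def2-SVP by 107, turned round by none and too close to call for 6; the count holds this pair too. Where a further pair of the class comes in, the gap at B3LYP-D3(BJ)/def2-SVP is estimated as the gap at B3LYP/def2-SVP, plus or minus 0.8 kcal/mol in eight cases of ten; against a gap's 0.1 kcal/mol, a barrier's own median move is 0.7 kcal/mol: twice as much or more; these numbers leave aside how near either level comes to the truth. The gap of this pair moves by 1.0 kcal/mol, which lies beyond the 0.8 kcal/mol of eight in ten; the order of the two holds, with the 4-cyanophenyl member the lower at B3LYP/def2-SVP as at B3LYP-D3(BJ)/def2-SVP.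

How often such an estimate holds was counted on some computed cases of the class; for further cases it may hold less often.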